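The forecaster saw the structures, the bonds that change, the level and the medium. It saw no barrier, no length and no bond order from the calculation.

The step as drawn: `C[C@H]1[C@H](C=O)[C@@H:5]2[CH:9]=[N:2][C@@:4]1(C)[N:1]=[N:6]2>>C[C@H]1[C@H](C=O)[CH:5]=[CH:9][N:2]=[C:4]1C.[N:6]#[N:1]`. The step drawn here, read from left to right, is a retro-Diels-Alder loss of dinitrogen from the bicyclic adduct of an azine and an alkene.

Reading the drawing: C4 and C5 are the bridgeheads. Three two-atom bridges join them: N1 and N6, then N2 and C9, then the two ring carbons that carry a methyl group and the aldehyde. C4 also bears a methyl group of its own, and C5 bears a hydrogen. C4-N1 and N6-C5 break, N1-N6 rises to a triple bond, C4-N2 and C5-C9 rise to double bonds, and C9-N2 drops to a single bond. Dinitrogen leaves and a six-membered ring stays.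

The forecaster reasoned that loss of N1 should leave C4 as a well-stabilized carbon already entering a carbon-nitrogen double bond. It expected C4-N1 to stretch early for that reason. It thought that N6-C5 should lag somewhat. The forecaster concluded that C4-N1 would be the longer of the two at the transition state and that N6-C5 would be the shorter. The forecaster expected loss of dinitrogen to be easy compared with a saturated analogue because the developing pi system should stabilize the transition state. The forecaster reasoned that the step should be strongly exothermic because a very stable diatomic would leave. It pictured moderately stretched bonds and a nitrogen-nitrogen bond still far from triple at the transition state. It concluded that the transition state would lie early on the path.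

Now the calculation. The saddle point shows a single imaginary frequency of 494i cm-1, and the path has a single stage.

How long are the two bonds there? At the methyl-bearing bridgehead the optimised structures have C4-N1 at 1.52 Å at the reactant end of the path and C4-N1 at 1.79 Å at the transition state. The forecast of 2.15 Å for C4-N1 came out 0.36 Å too long.

At the hydrogen-bearing bridgehead the pair is N6-C5 at 1.51 Å at the reactant end of the path and N6-C5 at 1.84 Å at the transition state. The forecast of 1.98 Å for N6-C5 came out 0.14 Å too long, which counts as a hit. Side by side, N6-C5 at the transition state, 1.84 Å, is longer than C4-N1, 1.79 Å.

What does the climb cost? For energies: unless something else is named, an energy here is an electronic energy at ωB97M-V/def2-TZVP on geometries from B3LYP-D3(BJ)/def2-SVP in the gas phase, and a barrier is counted from the minimum at the reactant end of the path. The calculation gives a barrier in electronic energy above the minimum at the reactant end of the path at ωB97M-V/def2-TZVP//B3LYP-D3(BJ)/def2-SVP in the gas phase that comes to 9.7 kcal/mol. The blind forecast of 22.0 kcal/mol for the barrier in electronic energy above the minimum at the reactant end of the path at ωB97M-V/def2-TZVP//B3LYP-D3(BJ)/def2-SVP in the gas phase came out 12.3 kcal/mol too high. The whole step comes to a -36.8 kcal/mol reaction energy in electronic energy between the minima at the two ends of the path at ωB97M-V/def2-TZVP//B3LYP-D3(BJ)/def2-SVP in the gas phase.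

How far have the bonds come at the saddle point? The charges are IAO charges and the bond orders are of Wiberg's kind, in the IAO basis, at B3LYP-D3(BJ)/def2-SVP. The two breaking bonds show a C4-N1 bond order of 0.58 at the transition state and an N6-C5 bond order of 0.58. The bonds on their way up show an N1-N6 bond order of 2.32, a C4-N2 bond order of 1.23 and a C5-C9 bond order of 1.23. The remaining bond shows a C9-N2 bond order of 1.61. In terms of progress, C4-N1 has covered 36% of the way to its product bond order, and N6-C5 has covered 38% of the way to its product bond order. The two breaking bonds have made 37% of their change in bond order on average. At the transition state, N6-C5 and C4-N1 are about equally far along.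

On the place of the saddle point along the path, the blind forecast that the transition state would be early holds: this is an early transition state.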